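Bonds to make and break in `COC(=O)[C:1](C(=O)OC)=[S+:4][O-:2].CC(=O)[C:7]#[CH:5]>>COC(=O)[C:1]1(C(=O)OC)[S:4][O:2][C:7](C(C)=O)=[CH:5]1`: C1-C5 and O2-C7 form, and no pair of atoms comes apart. As drawn, from left to right, this step is a 1,3-dipolar cycloaddition of a sulfine (a thiocarbonyl oxide) to an alkyne. Reading the left side: C1 carries both ester groups and is double-bonded to S4, which bears the formal plus charge. O2 sits on S4 and bears the formal minus charge. In the alkyne, C5 is the terminal carbon with its hydrogen, and C7 carries the acetyl group. On the way to the right side, C1-S4 drops to a single bond. C5-C7, triple on the left, is drawn double on the right. C1, S4, O2, C7 and C5 make up the ring of five atoms in the product `COC(=O)C1(C(=O)OC)C=C(C(C)=O)OS1`.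

The saddle point and the minima on both sides were optimised at B3LYP-D3(BJ)/def2-SVP in the gas phase, and at that saddle point the reacting atoms form a ring of five atoms. Every other level in these notes is a single point on those structures. Open questions: how high is the barrier on the geometry's own level, and how far does the number differ once the level is swapped? And how far does the reaction energy differ?

Unless something else is named, an energy here is an electronic energy at B3LYP-D3(BJ)/def2-SVP in the gas phase and a barrier is counted from the separated molecules. On the home level, the calculation gives a barrier of 7.5 kcal/mol at B3LYP-D3(BJ)/def2-SVP in the gas phase, in electronic energy, above the separated molecules. Product against reactants, the step comes to a -68.8 kcal/mol reaction energy at B3LYP-D3(BJ)/def2-SVP in the gas phase, in electronic energy, between the separate, relaxed molecules of the two sides.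

Now the single points, one name at a time. The first keeps the name before the slash and swaps the basis set. It yields a barrier of 7.3 kcal/mol at B3LYP-D3(BJ)/6-31G(d)//B3LYP-D3(BJ)/def2-SVP in the gas phase, in electronic energy, above the separated molecules. Beside that barrier stands a -66.4 kcal/mol reaction energy at B3LYP-D3(BJ)/6-31G(d)//B3LYP-D3(BJ)/def2-SVP in the gas phase, in electronic energy, between the separate, relaxed molecules of the two sides. With B3LYP-D3(BJ)/def2-SVP as the reference, B3LYP-D3(BJ)/6-31G(d)//B3LYP-D3(BJ)/def2-SVP moves the barrier, counted from the separated molecules, by no more than 0.2 kcal/mol, in electronic energy in the gas phase: the two values count as about the same.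

What about PBE0-D3(BJ)/def2-SVP, which keeps the basis set of the home level and swaps the name before the slash? Here the barrier is a barrier of 6.8 kcal/mol at PBE0-D3(BJ)/def2-SVP//B3LYP-D3(BJ)/def2-SVP in the gas phase, in electronic energy, above the separated molecules. The same single points put the step at a -76.5 kcal/mol reaction energy at PBE0-D3(BJ)/def2-SVP//B3LYP-D3(BJ)/def2-SVP in the gas phase, in electronic energy, between the separate, relaxed molecules of the two sides. With B3LYP-D3(BJ)/def2-SVP as the reference, PBE0-D3(BJ)/def2-SVP//B3LYP-D3(BJ)/def2-SVP moves the barrier, counted from the separated molecules, by no more than 0.7 kcal/mol, in electronic energy in the gas phase: the two values count as about the same.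

The next two levels share one name and differ in basis set, so take them in turn. The single point at M06-2X/6-311+G(d,p) has a barrier of 14.2 kcal/mol at M06-2X/6-311+G(d,p)//B3LYP-D3(BJ)/def2-SVP in the gas phase, in electronic energy, above the separated molecules. Its reaction energy entry is a -67.8 kcal/mol reaction energy at M06-2X/6-311+G(d,p)//B3LYP-D3(BJ)/def2-SVP in the gas phase, in electronic energy, between the separate, relaxed molecules of the two sides. With B3LYP-D3(BJ)/def2-SVP as the reference, M06-2X/6-311+G(d,p)//B3LYP-D3(BJ)/def2-SVP gives a barrier, counted from the separated molecules, that is 6.7 kcal/mol higher, in electronic energy in the gas phase.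

With M06-2X/def2-TZVP, the saddle point stands at a barrier of 19.8 kcal/mol at M06-2X/def2-TZVP//B3LYP-D3(BJ)/def2-SVP in the gas phase, in electronic energy, above the separated molecules. For the whole step there is a -57.2 kcal/mol reaction energy at M06-2X/def2-TZVP//B3LYP-D3(BJ)/def2-SVP in the gas phase, in electronic energy, between the separate, relaxed molecules of the two sides. With B3LYP-D3(BJ)/def2-SVP as the reference, M06-2X/def2-TZVP//B3LYP-D3(BJ)/def2-SVP gives a barrier, counted from the separated molecules, that is 12.3 kcal/mol higher, in electronic energy in the gas phase.

That leaves one more name, with the basis set of the level just read. The saddle point there lies at a barrier of 22.5 kcal/mol at ωB97X-D/def2-TZVP//B3LYP-D3(BJ)/def2-SVP in the gas phase, in electronic energy, above the separated molecules. The two ends of the step are separated by a -54.1 kcal/mol reaction energy at ωB97X-D/def2-TZVP//B3LYP-D3(BJ)/def2-SVP in the gas phase, in electronic energy, between the separate, relaxed molecules of the two sides. With B3LYP-D3(BJ)/def2-SVP as the reference, ωB97X-D/def2-TZVP//B3LYP-D3(BJ)/def2-SVP gives a barrier, counted from the separated molecules, that is 15.0 kcal/mol higher, in electronic energy in the gas phase.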